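I take the step as drawn: `c12c(CCCC1)sc(/N=C1\SCC(=O)N1C[CH:3]=[CH2:6])c2C(OCC)=O.[C:7](C1CCCCC1)#[N+:1][O-:2]>>[N:1]1=[C:7]([CH2:6][C@H:3]([O:2]1)CN1/C(SCC1=O)=N/c1c(C(OCC)=O)c2c(s1)CCCC2)C1CCCCC1`. The forecaster had the structures, the changing bonds, the method and what was asked, but no number. The forecaster judged the alkene to be essentially unactivated. It reasoned that a methylene group between the alkene and the ring nitrogen would allow only a weak inductive pull. It thought the cyclohexyl group a mild donor and too remote to change the character of the step, but was mistaken about the distance, as the group is bonded directly to the reacting carbon C7. The forecaster concluded that the barrier should resemble that of a simple alkyl nitrile oxide with a simple terminal alkene. It reasoned that the dipole would have to bend at carbon and nitrogen before gaining much bonding. The forecaster argued that dispersion contact between the cyclohexyl group and the large thienyl and thiazolidinone framework should offset part of that barrier if the transition state folded favourably. It reasoned that an electronic energy would carry no entropy penalty. The barrier should then sit somewhat below the value for the smallest model partners.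

The forecaster pictured an early and mildly asynchronous transition state. It reasoned that C6-C7 would be the shorter contact because C6 was terminal and unhindered and the dipole carbon overlapped well with it. It reasoned that C3-O2 would be the longer contact because C3 bore the substituent and the oxygen had the longer reach across the bent dipole.

I go back to the drawing and commit to what it shows. As drawn, the step is a cycloaddition of a nitrile oxide to a terminal alkene. C3 and C6 are the alkene carbons. C7, N1 and O2 are the nitrile oxide. C6-C7 forms and C3-O2 forms, so a ring closes through those five atoms.

Now the calculation. The geometries and energies were produced by the neural network potential OrbMol v2. The potential was fitted to ωB97M-V/def2-TZVPD. Energies and geometries both include a correction from a small network taught on similar steps at the potential's target DFT level. I fix one convention: values are gas-phase electronic energy, counted from the separated molecules.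

How high is the step? It has an activation barrier of 8.0 kcal/mol. The blind forecast of 10.0 kcal/mol for the barrier turned out 2.0 kcal/mol too high. For the two sides of the step I note a reaction energy of -57.2 kcal/mol between the separated, relaxed molecules of both sides. The path was traced from one initial conformer.

Next, the bonds themselves. GFN2-xTB yielded the Wiberg bond orders and the charges. I begin with the alkene, which shows a C6-C3 bond order of 1.69 in the transition state. The nitrile oxide shows a C7-N1 bond order of 2.12 and an N1-O2 bond order of 1.35. The two new bonds show a C6-C7 bond order of 0.27 and a C3-O2 bond order of 0.19.

I want the finished ring as a yardstick. In the product I read C6-C7 measuring 1.51 Å at the product end and C3-O2 measuring 1.44 Å at the product end of the path.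

Last, the two contacts at the saddle point. For the carbon-carbon bond I find C6-C7 at 2.17 Å in the transition structure. The forecast of 2.23 Å for C6-C7 turned out 0.06 Å too long. For the carbon-oxygen bond I find C3-O2 measuring 2.27 Å at the transition state. The guess of 2.38 Å for C3-O2 came out 0.11 Å too long.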